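We begin at the board with what changes, and we write the step out: `CC[NH:2]C(=S)Nc1cc(-n2cnc([CH:3]=[O:6])c2)ncn1.[IrH+:1]<-1<-2<-3<-4<-5([N](CC[NH2:8]1)S(c1ccc(cc1)C)(=[O:4])=O)<-[cH]1[cH]5[cH]4[cH-]2[cH]31>>CC[NH:2]C(=S)Nc1cc(-n2cnc([CH2:3][OH:6])c2)ncn1.[Ir+:1]1<-2<-3<-4<-5([N](S(=O)(=[O:4])c6ccc(C)cc6)CC[NH:8]1)<-[cH]1[cH-]5[cH]2[cH]3[cH]41`. As the drawing has it, C3-H1 and O6-H8 form, and Ir1-H1 and N8-H8 break. What happens here is the reduction of a carbonyl group by an iridium hydride and the amine bound beside it. We read the metal off the drawing: H1 sits on Ir1, and N8, also bonded to Ir1, carries H8. At the start Ir1 carries cyclopentadienyl and a tosylated ethylenediamine. Behind both energies and geometries stands a neural network potential, OrbMol v2. The partner is an aldehyde, with C3 bearing O6 on an imidazole ring; that ring carries a pyrimidine, and the pyrimidine carries a thiourea with an ethyl group. H2 sits on a thiourea nitrogen, and O4 sits on the sulfonyl sulfur. The whole is neutral, as the charges drawn on the metal and on its ring cancel. The two drawn molecules make up a single complex at the start and at the end. The aromatic ring on C3 points away from the ring ligand of Ir1, and the opposite arrangement was not computed.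

The forecaster saw the structures, the type of step, the method and a remark on the start, and no number. The forecaster reasoned that the electron-donating ring ligand kept the iridium electron-rich, leaving H1 hydridic and fairly weakly held. The tosyl group, it judged, pulled density from the sulfonamide nitrogen and took a little off that hydridic character, yet left the chelate rigid and helped the metal accept the amido form afterwards. It took H8 on N8 to be acidic and already hydrogen bonded to O6 in the starting minimum, with the aldehyde pre-organised and polarised. It rated the unhindered C3, on an electron-poor azole-type ring bearing a pyrimidine, a good electrophile, though one whose aryl group gained no stabilising contact with the ring ligand. It pictured a concerted, asynchronous outer-sphere transfer, hydride first and proton late, with O6-H8 forming as the alkoxide developed. The forecaster judged that a reactive substrate and an amido product stabilised by nitrogen donation pointed to a fairly early, low saddle, and it reasoned that distorting the hydrogen-bonded gas-phase reference added some cost. At the transition state it pictured Ir1-H1 stretched only modestly and C3-H1 still long, the hydride only partly transferred.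

Now we turn to the calculation. OrbMol v2 aims to copy ωB97M-V/def2-TZVPD; a small network taught at that level on similar steps corrected the electronic energies. Electronic energies contain no zero-point energy, while a hydrogen moves in this step. Barriers count from the first minimum, as gas-phase electronic energy. The step faces a 28.7 kcal/mol barrier. The start is one located arrangement of the partners, in one conformer, which need not be the lowest. The forecast of 8.0 kcal/mol for the barrier turned out 20.7 kcal/mol too low. The end minus the start is 0.6 kcal/mol, too little to call one the lower.

What does the saddle point look like? The hydride still bridges metal and carbon at the saddle point, nearer to carbon, while the proton is on the move. We follow the hydride first. Ir1-H1 moves from 1.57 Å in the starting form to 1.81 Å at the top of the barrier. For Ir1-H1 at the transition state the guess came to 1.72 Å, 0.09 Å too short. The angle Ir1-H1-C3 measures 151° at the top of the barrier. C3-H1 moves from 1.27 Å at the top of the barrier to 1.09 Å in the final form. The guess of 1.62 Å for C3-H1 at the saddle ended up 0.35 Å too long. Then we follow H8. N8-H8 runs from 1.02 Å in the starting form to 1.28 Å at the top of the barrier. At the top of the barrier the angle N8-H8-O6 comes to 164°. In the final form O6-H8 measures 0.97 Å. The saddle-point length of O6-H8 is left out, as the method fixes it less well. The heavy atoms travel too. Ir1-N8 runs from 2.14 Å through 2.08 Å at the top of the barrier to 1.91 Å. O6-C3 goes from 1.22 Å through 1.32 Å at the top of the barrier to 1.43 Å. Last, we check the contact between the thiourea and the sulfonyl group. At the top of the barrier the distance H2···O4 is 2.0 Å; it is 1.9 Å in the starting form and 1.9 Å in the final form.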